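Look first at what sits on the atoms that will react. The azide `Fc1c(F)c(F)c([N:9]=[N+:6]=[N-:2])c(F)c1F` is a chain of three nitrogens: N9 carries the pentafluorophenyl ring, N6 stands in the middle, and N2 is the bare terminal atom. The alkene `O=[N+]([O-])[C:8]1=[CH:4]CCC1` is a five-membered ring with one double bond, between C4 and C8. C8 carries the nitro group, and C4 carries a hydrogen.

How can these two molecules join? The two ends of the azide can add across the double bond in two ways. One path puts the nitro-bearing carbon at the terminal nitrogen: N2-C8 forms, N9-C4 forms, and the product is `O=[N+]([O-])[C@:8]12CCC[C@H:4]1[N:9](c1c(F)c(F)c(F)c(F)c1F)[N:6]=[N:2]2`. The other path puts the nitro-bearing carbon at the substituted nitrogen: N9-C8 forms, N2-C4 forms, and the product is `O=[N+]([O-])[C@@]12CCC[C@@H]1N=NN2c1c(F)c(F)c(F)c(F)c1F`.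

What would you look for before any calculation? The forecaster reasoned that the azide would donate into the empty orbital of the alkene. It reasoned, mistakenly, that the largest lobe of the filled azide orbital would sit on N2; in an azide that lobe sits on the substituted nitrogen, here N9. The largest lobe of the empty alkene orbital should sit on C4. On that mistaken premise about the azide, matching lobe to lobe should pair N2 with C4 and N9 with C8. The forecaster thought that bringing the ring on N9 to the nitro-bearing C8 would pull mildly the other way. The forecaster judged that this pull would be felt only in part at the transition state, and that the ring on N9 would flatten the orbital bias. The forecaster expected that the path with the nitro-bearing carbon at the substituted nitrogen would have the lower barrier, by a moderate margin.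

Unless something else is named, an energy here is an electronic energy at ωB97M-V/def2-TZVP on geometries from B3LYP-D3(BJ)/def2-SVP in the gas phase and a barrier is counted from the separated molecules. The blind forecast that the nitro-bearing carbon at substituted nitrogen path would have the lower barrier does not hold: the barrier in electronic energy above the separated molecules at ωB97M-V/def2-TZVP//B3LYP-D3(BJ)/def2-SVP in the gas phase on the nitro-bearing carbon at terminal nitrogen path, 13.7 kcal/mol, is lower than that on the nitro-bearing carbon at substituted nitrogen path, 15.2 kcal/mol. As for the size of the gap, the blind forecast of 2.5 kcal/mol for the gap by which the nitro-bearing carbon at substituted nitrogen path would lie below the other, both barriers taken in electronic energy above the separated molecules at ωB97M-V/def2-TZVP//B3LYP-D3(BJ)/def2-SVP in the gas phase, came out 4.0 kcal/mol too large.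

In the calculation, the barrier in electronic energy above the separated molecules at ωB97M-V/def2-TZVP//B3LYP-D3(BJ)/def2-SVP in the gas phase of the nitro-bearing carbon at substituted nitrogen path lies 1.5 kcal/mol above that of the nitro-bearing carbon at terminal nitrogen path. The nitro-bearing carbon at terminal nitrogen path is favoured over the nitro-bearing carbon at substituted nitrogen path, of the paths computed.

What do the two transition states look like? Bond orders are Wiberg bond orders in the IAO basis and charges are IAO charges, at B3LYP-D3(BJ)/def2-SVP. Where on the path do they stand? The transition state is early in both paths. And how far have the forming bonds come, with what charge on the two outer nitrogens? The two paths are about the same in the mean share of their change in bond order that the two forming bonds have made, the charge on N9 and the charge on N2, all at the transition state.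

Now the balance between the two forming bonds. The synchronicity at the transition state of the nitro-bearing carbon at substituted nitrogen path, 0.81, is smaller than that at the transition state of the nitro-bearing carbon at terminal nitrogen path, 0.95. N9-C4 and N2-C8 are about equally far along at the transition state of the nitro-bearing carbon at terminal nitrogen path.

Next, the two alkene carbons. The calculation shows a charge of -0.07 e on C4 at the transition state of the nitro-bearing carbon at terminal nitrogen path and a charge of 0.02 e on C8. On the other path, the optimised structure has a charge of 0.06 e on C8 at the transition state of the nitro-bearing carbon at substituted nitrogen path and a charge of -0.11 e on C4.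

And the products? The reaction energy in electronic energy between the separate, relaxed molecules of the two sides at ωB97M-V/def2-TZVP//B3LYP-D3(BJ)/def2-SVP in the gas phase on the nitro-bearing carbon at substituted nitrogen path, -34.0 kcal/mol, is lower than that on the nitro-bearing carbon at terminal nitrogen path, -32.9 kcal/mol.

What happens to the barriers at the level of the geometries? The barrier in electronic energy above the separated molecules at B3LYP-D3(BJ)/def2-SVP in the gas phase on the nitro-bearing carbon at terminal nitrogen path, 8.3 kcal/mol, and that on the nitro-bearing carbon at substituted nitrogen path, 8.4 kcal/mol, are about the same.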